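Look at the bonds you have to make and break in `C[C:9]#[C:6]C.CC(=O)OC[S:5][OH:2]>>CC(=O)OC[S@:5](/[C:6](C)=[CH:9]/C)=[O:2]`: C9-H2 and C6-S5 form, and O2-H2 breaks. What does that ask of the atoms? H2 leaves O2 and lands on C9, while S5 takes hold of C6. O2 stays on S5, and O2-S5 goes from single to double in the drawing. C9-C6 is drawn triple in the alkyne `C[C:9]#[C:6]C` and double in `C/[CH:9]=[C:6](\C)[S@:5](=[O:2])COC(C)=O`. C6 and C9 each carry a methyl group on both sides of the arrow, and S5 keeps its methylene carbon, which leads on to the ester group. The step drawn here, read from left to right, is a syn addition of a sulfenic acid to an alkyne over five centres, giving the vinyl sulfoxide.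

The saddle point and the minima on both sides were optimised at B3LYP-D3(BJ)/def2-SVP in the gas phase. Every other level you meet today is a single point on those geometries. So what do you want to ask? How high is the saddle point at each level, and how far apart do those numbers lie?

What follows is electronic energy at B3LYP-D3(BJ)/def2-SVP in the gas phase, with each barrier counted from the separated molecules, wherever nothing else is named. For the level of the geometry itself, the calculation finds a barrier that comes to 16.0 kcal/mol above the separated molecules, in electronic energy at B3LYP-D3(BJ)/def2-SVP in the gas phase. What happens with another basis set under the same functional? You get a barrier that comes to 15.4 kcal/mol above the separated molecules, in electronic energy at B3LYP-D3(BJ)/6-31G(d)//B3LYP-D3(BJ)/def2-SVP in the gas phase. And with another functional on the original basis set? That single point yields a barrier that comes to 21.0 kcal/mol above the separated molecules, in electronic energy at ωB97X-D/def2-SVP//B3LYP-D3(BJ)/def2-SVP in the gas phase. Now take a level that differs in both functional and basis set, and you arrive at a barrier that comes to 25.0 kcal/mol above the separated molecules, in electronic energy at M06-2X/6-311+G(d,p)//B3LYP-D3(BJ)/def2-SVP in the gas phase.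

Now the two sides of the step. How do they lie against each other? The geometry's own level assigns a -17.5 kcal/mol reaction energy between the separate, relaxed molecules of the two sides, in electronic energy at B3LYP-D3(BJ)/def2-SVP in the gas phase. With the other basis set you have a -23.3 kcal/mol reaction energy between the separate, relaxed molecules of the two sides, in electronic energy at B3LYP-D3(BJ)/6-31G(d)//B3LYP-D3(BJ)/def2-SVP in the gas phase. The next single point brings a -16.6 kcal/mol reaction energy between the separate, relaxed molecules of the two sides, in electronic energy at ωB97X-D/def2-SVP//B3LYP-D3(BJ)/def2-SVP in the gas phase. The last one brings a -13.0 kcal/mol reaction energy between the separate, relaxed molecules of the two sides, in electronic energy at M06-2X/6-311+G(d,p)//B3LYP-D3(BJ)/def2-SVP in the gas phase.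

Back to the barrier, then, and how far does each level stand from the geometry's own? Take the levels in the same order. Going from B3LYP-D3(BJ)/def2-SVP to B3LYP-D3(BJ)/6-31G(d)//B3LYP-D3(BJ)/def2-SVP, in electronic energy in the gas phase, moves the barrier, counted from the separated molecules, by 0.6 kcal/mol: the two values count as about the same. Next, going from B3LYP-D3(BJ)/def2-SVP to ωB97X-D/def2-SVP//B3LYP-D3(BJ)/def2-SVP, in electronic energy in the gas phase, raises the barrier, counted from the separated molecules, by 5.0 kcal/mol. Finally, going from B3LYP-D3(BJ)/def2-SVP to M06-2X/6-311+G(d,p)//B3LYP-D3(BJ)/def2-SVP, in electronic energy in the gas phase, raises the barrier, counted from the separated molecules, by 9.0 kcal/mol. Outside that comparison, ωB97M-V/def2-TZVP, which benchmarks usually find more accurate, gives this step a barrier of 22.2 kcal/mol and a reaction energy of -22.5 kcal/mol on the same geometries.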